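`C1CC1[N+:7](=[CH2:1])[O-:4].FC(F)[C:6]#[CH:5]`

A cyclopropyl ring sits on N7, two hydrogens on C1, one hydrogen on C5 and a difluoromethyl group on C6 in the reaction as drawn: `C1CC1[N+:7](=[CH2:1])[O-:4].FC(F)[C:6]#[CH:5]>>FC(F)[C:6]1=[CH:5][CH2:1][N:7](C2CC2)[O:4]1`. As drawn, from left to right, this step is a 1,3-dipolar cycloaddition of a nitrone to an alkyne.

What stands on each side? On the left, the nitrone has C1 as a methylene end doubly bonded to N7. N7 carries a formal positive charge and O4 a formal negative charge. Beside it stands the alkyne, with a triple bond between C5 and C6 and with C5 as its terminal carbon. On the right stands one uncharged molecule, with a five-membered ring that holds one nitrogen and one oxygen as neighbours.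

Which bonds are new, and which are gone? Two bonds form. C1-C5 joins the methylene carbon to the terminal alkyne carbon, and O4-C6 joins the oxygen to the carbon that bears the difluoromethyl group. C1-N7 drops to a single bond. C5-C6, a triple bond on the left, stands as a double bond in the ring. No bond is lost outright, and the formal charges on N7 and O4 are gone.

What does the product hold at its ring double bond? C6 bears O4 and the difluoromethyl group, and C5 bears C1 and one hydrogen.

The geometries come from B3LYP-D3(BJ)/def2-SVP and stay the same at both levels; the energies are electronic, in the gas phase; by reaction energy is meant the difference between the separate, relaxed molecules of the two sides. This step's reaction energy is -52.5 kcal/mol at M06-2X/def2-TZVP and -54.9 kcal/mol at ωB97M-V/def2-TZVP: a shift of -2.4 kcal/mol. Within the class, over 416 counted steps, the shift has a median of -2.8 kcal/mol, eight of ten from -3.7 kcal/mol to -1.9 kcal/mol; this step, one of those counted, lies inside that span. With a further step of this class in hand, take 2.8 kcal/mol off its reaction energy at M06-2X/def2-TZVP to estimate the one at ωB97M-V/def2-TZVP, with a margin of 0.9 kcal/mol (how far the span above reaches from its median); it is the shift's spread that the margin measures: how near either level comes to the true value is another matter. Worked on this step, -52.5 kcal/mol less 2.8 kcal/mol makes -55.3 kcal/mol; the value computed at ωB97M-V/def2-TZVP is -54.9 kcal/mol; 0.4 kcal/mol apart, inside the margin.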